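`CCC(=O)C[C@@:4]1([O:8]C)[N:7]=[N:6]1`

The carbon C4 carries a methoxy group, attached through O8, and a methylene group that leads on to a ketone carbonyl, whose other substituent is an ethyl group. C4 is also a member of a three-membered ring, closed by N7 and N6, and these two nitrogens are joined to each other by a double bond. The reaction as drawn is `CCC(=O)C[C@@:4]1([O:8]C)[N:7]=[N:6]1>>CCC(=O)C[C:4][O:8]C.[N:7]#[N:6]`. As drawn, from left to right, this step is a loss of dinitrogen from a diazirine to a carbene.

C4 has four neighbours in the reactant: O8, the methylene carbon, N7 and N6. It bears no hydrogen. Neither nitrogen carries a substituent or a hydrogen, and each is bonded to C4 and to the other nitrogen alone. The ketone carbon stands two bonds away from C4, and the carbonyl group takes no part in the bond changes as drawn. One molecule on the left gives two on the right, and no atom on either side carries a formal charge. Two bonds break in this step, C4-N7 and C4-N6. Both belong to the ring and both end at C4, and the two nitrogens leave as one molecule, `[N:7]#[N:6]`, in which N7-N6 rises to a triple bond. The other product is `CCC(=O)C[C:4][O:8]C`, where the ring is gone and C4 now has just two neighbours, O8 and the methylene carbon.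

Gas phase, electronic energies, barriers from the reactant at its lowest located minimum; the geometries come from B3LYP-D3(BJ)/def2-SVP. At B3LYP/def2-SVP this step's barrier is 27.0 kcal/mol, at B3LYP-D3(BJ)/def2-SVP 27.1 kcal/mol: a move by +0.1 kcal/mol. Its class, 56 steps computed alike, has a median of -0.2 kcal/mol for that change, with eight of ten from -0.9 kcal/mol to +0.7 kcal/mol: this step lies inside that span. A small median move, -0.2 kcal/mol: what counts on a next step of this class computed alike is the allowance, 0.9 kcal/mol around the barrier at B3LYP/def2-SVP with the median added: it held in eight of ten or more of these steps. This step's own sum, 26.8 kcal/mol, misses its barrier at B3LYP-D3(BJ)/def2-SVP by 0.3 kcal/mol: within the allowance; without the median added the miss is 0.1 kcal/mol; this step is itself among the 56 steps counted.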